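Start with what you can read off the drawing, at the atoms that react: `C[Si](C)(C)[CH2:5][c:7]1[n:9][o:4][c:1](=O)[o:8]1>>C[Si](C)(C)[CH2:5][N:9]=[C:7]=[O:8].O=[C:1]=[O:4]`.

What sits on C7? C7 is a ring carbon, and its one substituent is the methylene carbon C5. And what sits on C5? Two hydrogens and a trimethylsilyl group, so the silicon atom stands one bond from C5 and two bonds from C7. Beside C7 you find two ring atoms, N9 and O8. N9 carries no substituent and is bonded to O4, and O4 is bonded to C1. C1 is bonded to O8, which closes the ring, and it carries a carbonyl oxygen outside the ring. The ring of the reactant has five members: two carbons, two oxygens and one nitrogen.

The step drawn here, read from left to right, is a loss of carbon dioxide from a dioxazolone to an isocyanate (the Lossen type).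

What stands on the right of the arrow? You have `C[Si](C)(C)[CH2:5][N:9]=[C:7]=[O:8]`, the isocyanate, and `O=[C:1]=[O:4]`, carbon dioxide. Now compare the connections on the two sides, atom by atom. On the left, C5 is bonded to C7. On the right, C5 is bonded to N9. So the C5-N9 bond forms and the C5-C7 bond breaks: the methylene carbon, with its silyl group, exchanges a carbon neighbour for a nitrogen neighbour. Next look at the ring. The N9-O4 bond breaks, and the C1-O8 bond breaks. These two cuts open the ring at two places and leave C1 with O4 and its carbonyl oxygen, and those three atoms are the carbon dioxide. How many bonds does that make? One forms and three break. What about the bonds that stay? O4-C1 rises to a double bond, and C7-O8 rises to a double bond. C7 keeps N9 and O8 as its neighbours, and the right-hand side draws it with a double bond to each. Check the remaining substituents as well: the silicon atom is bonded to C5 on both sides of the arrow, and C5 has its two hydrogens on both sides.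

A bond's progress is the share made of its change in Wiberg bond order from end to end of the path; the energies, electronic, in the gas phase, at B3LYP-D3(BJ)/def2-SVP, count from the minimum at the reactant end of the path. The step has a barrier of 38.1 kcal/mol and a reaction energy of -40.0 kcal/mol. The saddle point in numbers: C5-N9 2.19 Å (bond order 0.18), C5-C7 1.55 Å (bond order 0.86), N9-O4 1.95 Å (bond order 0.33) and C1-O8 2.16 Å (bond order 0.18). There the four forming and breaking bonds have come 46% of their way on the mean; in its class, 206 steps computed alike, the median is 45% and eight of ten lie between 44% and 46%: this step lies at the upper edge of that span, within a point of its end. Cut in two at their median reaction energy, -46.1 kcal/mol, these steps stand so: the more downhill half has its saddle points at a median of 45%, the other half at 45%: within a point of each other: in this class the two halves do not part; this step is of the less downhill half. Three classes computed alike, in the order of their median reaction energies, each with that median and with the median of how far the bonds have come at its saddle points: this step's class, 206 steps: -46.1 kcal/mol, 45%; a Diels-Alder reaction of an azine with an alkene, 219 steps: -6.8 kcal/mol, 42%; a [2+2] cycloreversion of a beta-lactone to a ketene and a carbonyl compound, 164 steps: +25.2 kcal/mol, 62%. A next step of this step's class has one point to allow for around the class's median: eight of ten or more of its steps keep within that. At the more reliable ωB97M-V/def2-TZVP the median reaction energy for the Diels-Alder reaction of an azine with an alkene would be about -13 kcal/mol in place of -6.8 kcal/mol.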